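`CO[C:5](=[CH2:4])[O:6][CH2:9][C:7]#[C:3]c1cccc(Cl)c1`

What does exchanging one group on C3 do to the barrier of this rearrangement? The 3-chlorophenyl member runs as `CO[C:5](=[CH2:4])[O:6][CH2:9][C:7]#[C:3]c1cccc(Cl)c1>>CO[C:5]([CH2:4][C:3](c1cccc(Cl)c1)=[C:7]=[CH2:9])=[O:6]`, and the benzyl member runs as `CO[C:5](=[CH2:4])[O:6][CH2:9][C:7]#[C:3]Cc1ccccc1>>CO[C:5]([CH2:4][C:3](Cc1ccccc1)=[C:7]=[CH2:9])=[O:6]`. Read the drawn reactants from one end. C4 is a methylene end doubly bonded to C5, C5 carries a methoxy group and O6, O6 is joined to C9, and C9 leads to C7, which is triple-bonded to C3. C4-C3 forms and O6-C9 breaks, while C5-O6 and C7-C9 rise to double bonds, C3-C7 drops to a double bond and C4-C5 drops to a single bond. The reacting atoms form a ring of six atoms at the transition state.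

The change sits directly on C3, an atom that acquires a new bond. In one member an aromatic ring stands on C3; in the other a methylene group stands between that ring and C3. A sceptic needs three things established: does the barrier move at all, does the transition state differ, and does the end of the step differ? Start with the energies: unless something else is named, an energy here is an electronic energy at ωB97M-V/def2-TZVP on geometries from B3LYP-D3(BJ)/def2-SVP in the gas phase and a barrier is counted from the minimum at the reactant end of the path. For this exchange, going from the benzyl member to the 3-chlorophenyl member raises the barrier in electronic energy above the minimum at the reactant end of the path at ωB97M-V/def2-TZVP//B3LYP-D3(BJ)/def2-SVP in the gas phase by 1.4 kcal/mol, from 21.9 kcal/mol to 23.3 kcal/mol.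

What has to be inspected at the saddle point? Charges are IAO charges and bond orders are Wiberg bond orders in the IAO basis, at B3LYP-D3(BJ)/def2-SVP. The bond to ask about is C4-C3, on the atom that carries the group. Then comes O6-C9, with C9 two bonds from C3. How long is each, and what charges sit on the atoms they join? In the calculation, the two members are about the same in the C4-C3 distance, the O6-C9 distance, the charge on C4, the charge on O6, the charge on C9 and the charge on C3, all at the transition state.

Where on the path does each saddle point lie? Here the transition state is early in both members.

And where does the step end? For the two products, the reaction energy in electronic energy between the minima at the two ends of the path at ωB97M-V/def2-TZVP//B3LYP-D3(BJ)/def2-SVP in the gas phase for the benzyl member, -41.1 kcal/mol, and that for the 3-chlorophenyl member, -40.7 kcal/mol, are about the same.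

One check remains: how far does the effect hang on the method? The 3-chlorophenyl member has a barrier of 18.6 kcal/mol in electronic energy above the minimum at the reactant end of the path at B3LYP-D3(BJ)/def2-SVP in the gas phase for the 3-chlorophenyl member. The benzyl member has a barrier of 17.2 kcal/mol in electronic energy above the minimum at the reactant end of the path at B3LYP-D3(BJ)/def2-SVP in the gas phase for the benzyl member.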